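In `C1CO[B:1]([CH2:7][CH:8]=[CH2:6])O1.c1coc([CH:2]=[O:3])n1>>c1coc([C@H:2]([CH2:6][CH:8]=[CH2:7])[O:3][B:1]2OCCO2)n1`, the boron atom B1 stands in a five-membered ring with two oxygen atoms and a two-carbon bridge, and its third substituent is an allyl group attached through the methylene carbon C7. The allyl chain runs from C7 through the methine carbon C8 to the terminal methylene carbon C6, with a single bond C8-C7 and a double bond C6-C8. The other reactant carries a formyl group: its carbon C2 bears one hydrogen, a double bond to O3 and an oxazole ring, attached at the ring carbon that lies between the ring oxygen and the ring nitrogen. The step drawn here, read from left to right, is an allylboration of an aldehyde. Two bonds form: C6-C2, a new carbon-carbon bond, and B1-O3, a new boron-oxygen bond. One bond breaks: C7-B1 is lost, and the allyl chain leaves boron. Three bonds change their order as drawn: C8-C7 rises to a double bond, C6-C8 drops to a single bond, and O3-C2 drops to a single bond. The allyl chain is thus joined to C2 through C6, the carbon at the opposite end of the chain from C7. At the saddle point the reacting atoms form a ring of six atoms, C2, O3, B1, C7, C8 and C6 in sequence, with a boat shape. In the product `[CH2:7]=[CH:8][CH2:6][C@H:2]([O:3][B:1]1OCCO1)c1ncco1`, C2 is a stereocentre bearing hydrogen, the oxazole ring, O3 and C6; O3 links it to B1, which keeps its five-membered ring; and C7 is now a terminal methylene carbon. On geometries from B3LYP-D3(BJ)/def2-SVP throughout: electronic energies in the gas phase, with barriers from the separated molecules. This step's barrier reads 4.1 kcal/mol at B3LYP-D3(BJ)/def2-SVP and 10.2 kcal/mol at B3LYP-D3(BJ)/def2-TZVP, a move by +6.1 kcal/mol. The 70 steps of its class computed alike show +6.8 kcal/mol in the median for that change, eight of ten between +5.6 kcal/mol and +8.1 kcal/mol: this step lies inside that span. What to allow for on a next step of this class computed alike: 1.3 kcal/mol around the barrier at B3LYP-D3(BJ)/def2-SVP with the class's median added, as in eight of ten or more of these steps. For this step too the sum came within the allowance: 10.9 kcal/mol, 0.7 kcal/mol from its barrier at B3LYP-D3(BJ)/def2-TZVP; with nothing added the two barriers lie 6.1 kcal/mol apart; this step is itself among the 70 steps counted.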